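The 1,3-dioxolan-2-yl member: `CO[C:1]1=[N:6][C@H:9](C2OCCO2)[CH2:8]1>>CO[C:1](/[N:6]=[CH:9]/C1OCCO1)=[CH2:8]`. The trimethylsiloxy member: `CO[C:1]1=[N:6][C@H:9](O[Si](C)(C)C)[CH2:8]1>>CO[C:1](/[N:6]=[CH:9]/O[Si](C)(C)C)=[CH2:8]`. Each of the two reactions drawn here, read from left to right, is a four-electron ring opening of a 1-azetine.

One group on one ring carbon separates the two starting materials: C9 carries a 1,3-dioxolan-2-yl group in the 1,3-dioxolan-2-yl member and a trimethylsiloxy group in the trimethylsiloxy member. The dioxolane is a five-membered ring with two oxygens, joined to C9 through the carbon between those oxygens. The trimethylsiloxy group is joined to C9 through its oxygen, and that oxygen carries a silicon with three methyl groups. Each starting material has a four-membered ring of C1, N6, C9 and C8. C1 carries a methoxy group and is double-bonded to N6, C8 is a ring methylene, and C9 also carries one hydrogen and is a stereocentre. In both members C8-C9 breaks and the ring opens. No new bond forms between separate atoms. C8-C1 rises to a double bond, N6-C9 rises to a double bond, and C1-N6 drops to a single bond. The changed group stands directly on C9, one end of the breaking bond. Each product is an open-chain azadiene with a methylene end at C8, the methoxy group on C1, and the changed group on C9, which keeps its hydrogen.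

Which barrier is the lower is said only for gaps over 1.0 kcal/mol; every barrier below is an electronic energy at B3LYP-D3(BJ)/def2-SVP; the two barriers have one kind of zero: the reactant at its lowest located minimum; each structure is the one optimised in the gas phase, and the solvent model is laid on it by a single point. In the gas phase, the 1,3-dioxolan-2-yl member has a barrier of 38.1 kcal/mol and the trimethylsiloxy member one of 23.2 kcal/mol; between the two lies a gap of 14.9 kcal/mol, the trimethylsiloxy member being the lower. The barriers in a conductor-like polarizable continuum model of acetonitrile are 38.0 kcal/mol for the 1,3-dioxolan-2-yl member and 23.5 kcal/mol for the trimethylsiloxy member: the trimethylsiloxy member has the lower one, by 14.5 kcal/mol. The barriers move by -0.1 kcal/mol for the 1,3-dioxolan-2-yl member and by +0.3 kcal/mol for the trimethylsiloxy member between the gas phase and the conductor-like model of acetonitrile; the gap, the trimethylsiloxy member's barrier less the 1,3-dioxolan-2-yl member's, goes from -14.9 kcal/mol to -14.5 kcal/mol: a move of 0.4 kcal/mol. With 399 pairs of 336 reactions of this class counted, by size, the median move is 0.4 kcal/mol for a barrier and 0.4 kcal/mol for a gap, and eight gaps of ten move by 0.9 kcal/mol or less; of the 266 pairs whose gap is called in the gas phase, the order is kept in the conductor-like model of acetonitrile by 248, turned round by none and too close to call for 18; the count holds this pair too. With a further pair of the class in view, the gap in the conductor-like model of acetonitrile is usually found within 0.9 kcal/mol of the gap in the gas phase; the barriers themselves move no further in this class: 0.4 kcal/mol in the median against 0.4 kcal/mol; none of these numbers says how accurate the continuum model is. For this pair the gap's move is 0.4 kcal/mol: within the 0.9 kcal/mol of eight in ten; the pair's order holds: the trimethylsiloxy member has the lower barrier in the gas phase and in the conductor-like model of acetonitrile.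

How often such an estimate holds was counted on some computed cases of the class; for further cases it may hold less often.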